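`COC(=O)CC1(CC(=O)OC)C[C:9](=[O+:7][O-:6])C1`

You have one bond to make in this step, C9-O6, and none to break: C9-O7 drops to a single bond. Here is the reaction as drawn: `COC(=O)CC1(CC(=O)OC)C[C:9](=[O+:7][O-:6])C1>>COC(=O)CC1(CC(=O)OC)C[C:9]2(C1)[O:7][O:6]2`. As drawn, from left to right, this step is a closure of a carbonyl oxide to a dioxirane.

Take the left-hand side of that drawing with me, slowly, atom by atom. The reactant carries a four-membered carbon ring. One ring carbon bears two identical arms, and each arm is a methylene linked to a methyl ester group. Directly across the ring from that carbon stands C9. This atom is double-bonded to O7, and O7 is single-bonded to O6. You can read the formal charges straight off the drawing: O7 carries the plus and O6 carries the minus.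

Now turn to the right-hand side. The product has a three-membered ring made of one carbon and two oxygens, and that ring shares a single carbon with the four-membered ring. The shared carbon is C9. It keeps its two ring neighbours and is bonded to both O7 and O6, so it has four single bonds, and O7 and O6 are still bonded to each other. The formal charges are gone from the drawing.

That is as much as the structures tell you, and the rest has to come from the path. Before any number, note the convention for this case: the setting, unless another is named: electronic energy, B3LYP-D3(BJ)/def2-SVP, the gas phase, with a barrier measured from the minimum at the reactant end of the path. By bond order is meant the Wiberg bond order in the IAO basis, by charge the IAO charge.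

Let us walk from the reactant end. Where does the transition state lie? The transition state comes at 7% of the stretch of the path in which the bonds change. How far has the bond change come at that transition state? Judged by how far the bond change has come at the transition state, 12% (under 40% early, over 60% late), the transition state is early; the per cent of the stretch says where it lies on the way, which is another measure. Along the path the bonds change in one stage. And how high is the climb? The calculation finds a barrier of 19.7 kcal/mol at B3LYP-D3(BJ)/def2-SVP in the gas phase, in electronic energy, above the minimum at the reactant end of the path. Next to it stands a barrier of 17.1 kcal/mol at ωB97M-V/def2-TZVP//B3LYP-D3(BJ)/def2-SVP in the gas phase, in electronic energy, above the minimum at the reactant end of the path.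

Now keep your eye on the new bond, C9-O6, as you go along. 25% into the stretch of the path in which the bonds change, the electronic energy at B3LYP-D3(BJ)/def2-SVP in the gas phase stands at 18.2 kcal/mol above the minimum at the reactant end of the path; C9-O6 is 1.88 Å long (bond order 0.50). At what point along the stretch does C9-O6 reach the midpoint of its change? C9-O6 has made half of its change by 40% of the stretch of the path in which the bonds change. Stay with C9 and O6 for the next point. 96% into the stretch of the path in which the bonds change, the electronic energy at B3LYP-D3(BJ)/def2-SVP in the gas phase stands at 8.1 kcal/mol below the minimum at the reactant end of the path; C9-O6 is 1.46 Å long (bond order 0.90). From the point at 96% of that stretch the energy has 13.1 kcal/mol yet to fall to the minimum at the product end of the path. The step carries a -21.2 kcal/mol reaction energy at B3LYP-D3(BJ)/def2-SVP in the gas phase, in electronic energy, between the minima at the two ends of the path.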